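`COC[CH-:2][S@+:9](C)[CH:1]1CCC[CH2:3]1`

Start with what sits where. C2 carries a formal negative charge, one hydrogen and a methoxymethyl side chain, and it is bonded to S9, which carries the formal positive charge. S9 has two other carbon neighbours: a methyl group and C1. C1 belongs to a ring, and one of its ring neighbours, C3, holds H3. The ring in the drawing has five carbons, all of them saturated.

Written out, the reaction is `COC[CH-:2][S@+:9](C)[CH:1]1CCC[CH2:3]1>>COC[CH2:2][S:9]C.C1C[CH:1]=[CH:3]C1`. As drawn, from left to right, this step is an alpha',beta elimination of a free sulfonium ylide over five centres, the ylide carbon taking the beta hydrogen, giving an alkene and a sulfide.

On the right of the arrow, C2 keeps its methoxymethyl side chain and S9 keeps its methyl group, so both groups end up in one sulfide. The ring stays whole as the other product. One bond forms and two break: H3-C2 forms, H3-C3 breaks and C1-S9 breaks. C3-C1 rises to a double bond, and that puts the alkene inside the ring. The hydrogen that travels thus starts on the ring and ends on the ylide carbon, C2.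

For the numbers, unless something else is named, an energy here is an electronic energy at B3LYP-D3(BJ)/def2-SVP in the gas phase and a barrier is counted from the minimum at the reactant end of the path. For the bonds, by bond order is meant the Wiberg bond order in the IAO basis.

Take H3 and the bond C1-S9, the atoms to keep an eye on: at 2% of the stretch of the path in which the bonds change, the electronic energy at B3LYP-D3(BJ)/def2-SVP in the gas phase is 2.3 kcal/mol above the minimum at the reactant end of the path, with H3-C2 at 2.29 Å (bond order 0.05), H3-C3 at 1.11 Å (0.90), C1-S9 at 2.00 Å (0.67).

Where does the transition state lie on this path? The transition state lies at 52% of the stretch of the path in which the bonds change. How high is the climb to it? The calculation gives a barrier that comes to 8.6 kcal/mol above the minimum at the reactant end of the path, in electronic energy at B3LYP-D3(BJ)/def2-SVP in the gas phase. Beside it stands a barrier that comes to 18.2 kcal/mol above the minimum at the reactant end of the path, in electronic energy at ωB97M-V/def2-TZVP//B3LYP-D3(BJ)/def2-SVP in the gas phase.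

How far have the three bonds come by then? Early or late is judged here by the bond orders: on average the three forming and breaking bonds have come 35% of their way at the transition state (early under 40%, late over 60%), which makes it early; the place on the way, in per cent of the stretch, is a second measure.

Back to H3 and the bond C1-S9, now at the top of the climb: at 52% of the stretch of the path in which the bonds change, the electronic energy at B3LYP-D3(BJ)/def2-SVP in the gas phase is 8.6 kcal/mol above the minimum at the reactant end of the path, with H3-C2 at 1.66 Å (bond order 0.29), H3-C3 at 1.23 Å (0.65), C1-S9 at 2.38 Å (0.39). The path goes on beyond the point at 52% of that stretch: the energy there is still 42.3 kcal/mol above the minimum at the product end of the path. In the calculation the step has a -33.7 kcal/mol reaction energy between the minima at the two ends of the path, in electronic energy at B3LYP-D3(BJ)/def2-SVP in the gas phase.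

Do H3-C3 and H3-C2 change together, or one after the other? Along the path H3-C3 and H3-C2 change together. And the bond to sulfur: how does C1-S9 stand at the transition state beside the two bonds at H3? At the transition state, C1-S9 is further along than H3-C2, and at the transition state, C1-S9 is further along than H3-C3.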